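`CS(=O)(=O)[N:9]=[N+:3]=[N-:7].CC(=O)O[CH:4]=[CH2:8]`

The ring in which the bonds change here has five atoms: N9, N3 and N7 of the azide, and C4 and C8 of the alkene. As drawn, the reaction is `CS(=O)(=O)[N:9]=[N+:3]=[N-:7].CC(=O)O[CH:4]=[CH2:8]>>CC(=O)O[C@@H:4]1[N:7]=[N:3][N:9](S(C)(=O)=O)[CH2:8]1`. As drawn, from left to right, this step is a 1,3-dipolar cycloaddition of an azide to an alkene.

The structures say a good deal by themselves. In the azide `CS(=O)(=O)[N:9]=[N+:3]=[N-:7]` the three nitrogens run N9, N3, N7 in a row; N9 carries the sulfonyl group, N3 bears the formal positive charge and N7 the formal negative charge. In the alkene `[CH2:8]=[CH:4]OC(C)=O` the double bond joins C4 and C8; C4 carries the acetoxy group, and C8 is a methylene end. The drawn product `CC(=O)O[C@H:4]1[CH2:8][N:9](S(C)(=O)=O)[N:3]=[N:7]1` has a ring that runs C4, N7, N3, N9, C8 and back to C4, and it carries no formal charges. Two bonds form, N9-C8 and N7-C4. The drawing thus pairs N9, the nitrogen with the sulfonyl group, with the methylene end C8, and the terminal N7 with C4, the carbon with the acetoxy group. The central N3 takes no new partner. C8-C4 drops to a single bond, and so does N9-N3, while N3-N7 is drawn double on both sides. The sulfonyl group and the acetoxy group stay attached as drawn, and no bond inside them is drawn as changing.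

The charges are IAO charges and the bond orders are of Wiberg's kind, in the IAO basis. Do N9-C8 and N7-C4 change together, or one after the other? Along the path N7-C4 and N9-C8 change together. The path runs in one stage.

Unless something else is named, an energy here is an electronic energy at B3LYP-D3(BJ)/def2-SVP in the gas phase and a barrier is counted from the complex of the two partners. Along the path the atoms to watch are N9 and C8, and N7 and C4. The point at 26% of the stretch of the path in which the bonds change has an electronic energy at B3LYP-D3(BJ)/def2-SVP in the gas phase of 22.5 kcal/mol above the complex of the two partners, with 2.28 Å for N9-C8 (bond order 0.18), 2.32 Å for N7-C4 (0.18).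

Where on the way does the transition state lie? The transition state is reached at 43% of the stretch of the path in which the bonds change. How high does it stand? The calculation gives a barrier of 24.8 kcal/mol at B3LYP-D3(BJ)/def2-SVP in the gas phase, in electronic energy, above the complex of the two partners, and beside it stands a barrier of 27.0 kcal/mol at ωB97M-V/def2-TZVP//B3LYP-D3(BJ)/def2-SVP in the gas phase, in electronic energy, above the complex of the two partners. How far have the forming bonds come at that point? At the transition state the two forming bonds stand, on average, at 36% of their change in bond order; under 40% counts as early and over 60% as late, so it is early; the per cent of the stretch measures something else, the place on the way. And how do N7-C4 and N9-C8 compare there? At the transition state, N7-C4 and N9-C8 are about equally far along.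

The atoms to watch stay N9 and C8, N7 and C4. The point at 77% of the stretch of the path in which the bonds change has an electronic energy at B3LYP-D3(BJ)/def2-SVP in the gas phase of 9.7 kcal/mol above the complex of the two partners, with 1.77 Å for N9-C8 (bond order 0.77), 1.80 Å for N7-C4 (0.75). The path goes on beyond the point at 77% of that stretch: the energy there is still 25.8 kcal/mol above the minimum at the product end of the path. The calculation arrives at a -16.1 kcal/mol reaction energy at B3LYP-D3(BJ)/def2-SVP in the gas phase, in electronic energy, between the minima at the two ends of the path.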